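I start with the drawing: `O=[C:9]1[CH2:2][C@:6](c2ccncc2)(C(F)(F)F)[O:5]1`. C6 carries a trifluoromethyl group and a pyridine ring, and it is also bonded to the ring oxygen O5 and to the methylene carbon C2. C9 is the carbonyl carbon, bonded to C2 and to O5. The ring that holds the carbonyl group has four atoms. It can come apart in two ways, each cutting a pair of opposite bonds.

One way is the loss of a ketene: `O=[C:9]1[CH2:2][C@:6](c2ccncc2)(C(F)(F)F)[O:5]1>>O=[C:9]=[CH2:2].FC(F)(F)[C:6](c1ccncc1)=[O:5]`. There C2-C6 breaks and O5-C9 breaks. C2-C9 rises to a double bond and C6-O5 rises to a double bond. C6 keeps its two groups in the ketone `O=C(c1ccncc1)C(F)(F)F`.

The other way is the loss of carbon dioxide, drawn here from the mirror image of the reactant above, though either enantiomer can take either path: `O=[C:9]1[CH2:2][C@@:6](c2ccncc2)(C(F)(F)F)[O:5]1>>O=[C:9]=[O:5].FC(F)(F)[C:6](c1ccncc1)=[CH2:2]`. There C2-C9 breaks and C6-O5 breaks. C2-C6 rises to a double bond and O5-C9 rises to a double bond. C6 keeps the same two groups, now in the alkene `C=C(c1ccncc1)C(F)(F)F`.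

Both paths touch all four ring atoms, and both end in two molecules. The split differs at every atom. C6 parts from C2 on one path and from O5 on the other. Three questions stay open. How far have the breaking bonds stretched at each transition state? How high is each barrier? What differs at the atoms, above all at C6?

I fix one convention for the atoms: by bond order is meant the Wiberg bond order in the IAO basis, by charge the IAO charge, at B3LYP-D3(BJ)/def2-SVP.

Now I look at the two breaking ring bonds of the ketene loss. The optimised structure has lengths of 2.12 Å for C2-C6 and 1.92 Å for O5-C9 at the transition state of the loss of a ketene path. I do the same for the carbon dioxide loss. Here the optimised structure carries lengths of 1.80 Å for C2-C9 and 2.13 Å for C6-O5 at the transition state of the loss of carbon dioxide path.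

Next, how high are the two barriers? Energies are given in electronic energy at ωB97M-V/def2-TZVP//B3LYP-D3(BJ)/def2-SVP in the gas phase, unless something else is named, and a barrier is counted from the reactant at its lowest located minimum. In the calculation, going from the loss of a ketene path to the loss of carbon dioxide path lowers the barrier in electronic energy above the reactant at its lowest located minimum at ωB97M-V/def2-TZVP//B3LYP-D3(BJ)/def2-SVP in the gas phase by 11.4 kcal/mol, from 57.9 kcal/mol to 46.5 kcal/mol. The loss of carbon dioxide path is favoured over the loss of a ketene path, of the paths computed. The calculation also has it that the barrier in electronic energy above the reactant at its lowest located minimum at B3LYP-D3(BJ)/def2-SVP in the gas phase on the loss of a ketene path, 53.5 kcal/mol, is higher than that on the loss of carbon dioxide path, 40.1 kcal/mol.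

I move on to the two product sides, where the computed comparison runs like this: the reaction energy in electronic energy between the separate, relaxed molecules of the two sides at ωB97M-V/def2-TZVP//B3LYP-D3(BJ)/def2-SVP in the gas phase on the loss of carbon dioxide path, -9.7 kcal/mol, is lower than that on the loss of a ketene path, 33.3 kcal/mol.

Back to the transition states, one question at a time. Which of the two breaking bonds has come further on the carbon dioxide path? At the transition state of the loss of carbon dioxide path, C6-O5 is further along than C2-C9. And where do the transition states stand along their paths? The transition state is late in both paths.

Now I go round the atoms. I begin with the carbonyl carbon: the charge on C9 at the transition state of the loss of a ketene path, 0.50 e, is more negative than that at the transition state of the loss of carbon dioxide path, 0.59 e. I take the methylene carbon next: the charge on C2 at the transition state of the loss of a ketene path, -0.43 e, is more negative than that at the transition state of the loss of carbon dioxide path, -0.38 e. That leaves the atom with the two groups: the charge on C6 at the transition state of the loss of carbon dioxide path, 0.17 e, is more negative than that at the transition state of the loss of a ketene path, 0.29 e.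

Does the charge on C6 at the transition state go along with the barrier here?

In this pair the lower barrier in electronic energy above the reactant at its lowest located minimum at ωB97M-V/def2-TZVP//B3LYP-D3(BJ)/def2-SVP in the gas phase goes with the less positive charge on C6 at the transition state.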